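Start with the alkene, `CC(C)[C:6]1=[CH:9]CCC1`. It is a five-membered ring with one double bond, C6-C9. C6 carries the isopropyl group and C9 carries a single hydrogen, and three methylene groups close the ring between them. The other partner is nitrous oxide, `[N-:1]=[N+:4]=[O:5]`, a chain of three atoms with N1 at one end, N4 in the middle and O5 at the other end. Either end of the chain can bond to either alkene carbon, and the two alkene carbons carry different groups, so two products can be drawn from the same pair of molecules.

One way is drawn as `[N-:1]=[N+:4]=[O:5].CC(C)[C:6]1=[CH:9]CCC1>>CC(C)[C@@:6]12CCC[C@@H:9]1[O:5][N:4]=[N:1]2`. Here N1-C6 forms and O5-C9 forms, and the isopropyl-bearing carbon ends up at nitrogen in `CC(C)[C@@]12CCC[C@@H]1ON=N2`. The other way is `[N-:1]=[N+:4]=[O:5].CC(C)[C:6]1=[CH:9]CCC1>>CC(C)[C@:6]12CCC[C@H:9]1[N:1]=[N:4][O:5]2`. Here O5-C6 forms and N1-C9 forms, and the isopropyl-bearing carbon ends up at oxygen in `CC(C)[C@:6]12CCC[C@H:9]1[N:1]=[N:4][O:5]2`. On both routes C6-C9 drops to a single bond and O5-N4 drops to a single bond. Each product has a new ring made of C6, C9, N1, N4 and O5, fused to the original ring along C6-C9.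

The forecaster reasoned that the alkene would give electrons to a weak, electron-poor dipole. The forecaster expected the terminal nitrogen to start bond formation and the oxygen to close the ring behind it. It reasoned that N1 attacking C9 would leave positive charge on C6, where the isopropyl group and the ring carbons could support it. It reasoned that N1 attacking C6 would leave that charge on C9, which should support it less well. The forecaster thought that the small oxygen end should cost little at the substituted carbon. It argued that the nitrogen end should benefit from the open carbon C9. The forecaster expected that the isopropyl-bearing carbon at oxygen path would have the lower barrier. It judged that alkyl groups alone would polarise the double bond without a strong donor, and it guessed a figure for the gap from that.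

Energies are given in electronic energy at ωB97M-V/def2-TZVP//B3LYP-D3(BJ)/def2-SVP in the gas phase and a barrier is counted from the separated molecules, unless something else is named. On the order of the two barriers, the blind forecast that the isopropyl-bearing carbon at oxygen path would have the lower barrier holds: the barrier in electronic energy above the separated molecules at ωB97M-V/def2-TZVP//B3LYP-D3(BJ)/def2-SVP in the gas phase on the isopropyl-bearing carbon at nitrogen path, 27.4 kcal/mol, is higher than that on the isopropyl-bearing carbon at oxygen path, 25.9 kcal/mol. The blind forecast of 2.5 kcal/mol for the gap by which the isopropyl-bearing carbon at oxygen path would lie below the other, both barriers taken in electronic energy above the separated molecules at ωB97M-V/def2-TZVP//B3LYP-D3(BJ)/def2-SVP in the gas phase, came out 1.0 kcal/mol too large, which counts as a hit.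

Set side by side in the calculation, the isopropyl-bearing carbon at oxygen path is favoured over the isopropyl-bearing carbon at nitrogen path, of the paths computed. As for the margin, the barrier in electronic energy above the separated molecules at ωB97M-V/def2-TZVP//B3LYP-D3(BJ)/def2-SVP in the gas phase of the isopropyl-bearing carbon at oxygen path lies 1.5 kcal/mol below that of the isopropyl-bearing carbon at nitrogen path.

What do the two transition states look like? On both paths the reacting atoms form a ring of five atoms. The charges are IAO charges and the bond orders are of Wiberg's kind, in the IAO basis, at B3LYP-D3(BJ)/def2-SVP. How far have the new bonds come at those points? Take the path with nitrogen on C6: O5-C9 has covered 33% of the way to its product bond order at the transition state of the isopropyl-bearing carbon at nitrogen path, and N1-C6 has covered 41% of the way to its product bond order. Now take the path with oxygen on C6: O5-C6 has covered 30% of the way to its product bond order at the transition state of the isopropyl-bearing carbon at oxygen path, and N1-C9 has covered 43% of the way to its product bond order. The transition state is early in both paths.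

Next come the charges, atom by atom, starting with the two ends of the chain. For the oxygen end, the charge on O5 at the transition state of the isopropyl-bearing carbon at oxygen path, -0.33 e, is more negative than that at the transition state of the isopropyl-bearing carbon at nitrogen path, -0.30 e. For the terminal nitrogen, the charge on N1 at the transition state of the isopropyl-bearing carbon at nitrogen path, -0.19 e, and that at the transition state of the isopropyl-bearing carbon at oxygen path, -0.17 e, are about the same. On the alkene carbons, the path with nitrogen on C6 has 0.02 e on C6 at the transition state of the isopropyl-bearing carbon at nitrogen path and -0.07 e on C9. The path with oxygen on C6 has 0.08 e on C6 at the transition state of the isopropyl-bearing carbon at oxygen path and -0.13 e on C9.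

What about the two products? The reaction energy in electronic energy between the separate, relaxed molecules of the two sides at ωB97M-V/def2-TZVP//B3LYP-D3(BJ)/def2-SVP in the gas phase on the isopropyl-bearing carbon at nitrogen path, -17.0 kcal/mol, and that on the isopropyl-bearing carbon at oxygen path, -17.7 kcal/mol, are about the same. A second set of barriers stands beside the first: the barrier in electronic energy above the separated molecules at B3LYP-D3(BJ)/def2-SVP in the gas phase on the isopropyl-bearing carbon at nitrogen path, 21.6 kcal/mol, is higher than that on the isopropyl-bearing carbon at oxygen path, 19.9 kcal/mol.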